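`C[CH2:4][OH:5].Brc1ccc([N:8]=[CH2:6])cc1`

Which bonds get made and broken, H4-C6, H5-N8, H4-C4 and O5-H5, I read off the reaction as drawn: `C[CH2:4][OH:5].Brc1ccc([N:8]=[CH2:6])cc1>>C[CH:4]=[O:5].Brc1ccc([NH:8][CH3:6])cc1`. The step drawn here, read from left to right, is an uncatalysed transfer of two hydrogens from an alcohol to an imine. The alcohol is ethanol, `C[CH2:4][OH:5]`: C4 carries a methyl group, O5 and two hydrogens, one of them H4, and H5 sits on O5. The imine, `[CH2:6]=[N:8]c1ccc(Br)cc1`, has a methylene end, C6, double-bonded to N8, and N8 carries a benzene ring with a bromine para to it. On the product side stand acetaldehyde, `C[CH:4]=[O:5]`, from the ethanol, and a secondary amine, `[CH3:6][NH:8]c1ccc(Br)cc1`, from the imine. New on that side are H4-C6 and H5-N8; gone are H4-C4 and O5-H5. C4-O5 rises to a double bond. In acetaldehyde C4 bears the methyl group and one hydrogen beside that double bond. C6-N8 drops to a single bond. C6, with the former H4 beside its two original hydrogens, is now a methyl group on N8. N8 in the amine bears that methyl group, H5 and the bromine-carrying ring. The comparison is of electronic energies in the gas phase; the geometries come from B3LYP-D3(BJ)/def2-SVP and stay the same at both levels; a reaction energy is the difference between the separate, relaxed molecules of the two sides. This step's reaction energy is -14.9 kcal/mol at B3LYP-D3(BJ)/def2-SVP and -12.4 kcal/mol at B3LYP-D3(BJ)/def2-TZVP: the reaction energy shifts by +2.5 kcal/mol. For this class (168 counted steps), the same change of level shifts the reaction energy by +2.1 kcal/mol in the median, by +1.2 kcal/mol to +3.2 kcal/mol in eight of ten; this step, one of those counted, lies inside that span. With a further step of this class in hand, the class's rule gives its reaction energy at B3LYP-D3(BJ)/def2-TZVP as the one at B3LYP-D3(BJ)/def2-SVP plus 2.1 kcal/mol, allowing 1.1 kcal/mol, as far as that span reaches from the median; such a margin covers the move from one level to the other and says nothing of the error left at the second. For this step the rule yields -14.9 kcal/mol plus 2.1 kcal/mol, that is -12.8 kcal/mol, where B3LYP-D3(BJ)/def2-TZVP gives -12.4 kcal/mol; the difference, 0.4 kcal/mol, is inside the margin.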